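Which bonds change between the labelled atoms in the step `CC[C@:7]1(F)[CH:3]=[CH:1][C:9]1=O>>CC/[C:7](F)=[CH:3]\[CH:1]=[C:9]=O`, and how high is its barrier?

C7 carries two groups beyond its ring bonds, an ethyl group and a fluorine atom, and it is the one stereocentre of `CC[C@:7]1(F)[CH:3]=[CH:1][C:9]1=O`. Its two ring neighbours are C3 and C9. C9 is the carbonyl carbon, and it bears its doubly bonded oxygen and nothing else outside the ring. C1 and C3 each bear one hydrogen atom and are joined by the double bond of the ring.

The step drawn here, read from left to right, is an electrocyclic ring opening of a cyclobutenone to a vinylketene.

The reactant holds a four-membered ring of carbon atoms, with C7, C3, C1 and C9 in that order around it, and each of the four ring bonds takes part in the change. C9-C7, the single bond between the carbonyl carbon and the carbon with the ethyl group and the fluorine atom, breaks. It is the one bond that is lost in this step, and the drawn structures show two atoms newly bonded nowhere. The other three ring bonds remain as links and change their order: C9-C1 rises to a double bond, C3-C7 rises to a double bond, and C1-C3 drops to a single bond. The ethyl group, the fluorine atom and the two hydrogen atoms remain on the carbons that bear them in the reactant.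

The product `CC/[C:7](F)=[CH:3]\[CH:1]=[C:9]=O` is an open chain. New in it is the ketene unit, in which C9 bears two double bonds, one to C1 and one to its oxygen, and the double bond at C7, whose three neighbours are now the ethyl group, the fluorine atom and C3.

In this class one molecule passes through the saddle point; level, geometries and harmonic frequencies: B3LYP-D3(BJ)/def2-SVP, gas phase; both barriers count from the reactant at its lowest located minimum. Added here is the change in zero-point energy, the energy that a molecule's vibrations keep even at absolute zero. A correction of -1.6 kcal/mol leads from 25.1 kcal/mol in electronic energy to 23.5 kcal/mol with zero-point energy. In the 606 reactions counted for this class the median correction is -1.7 kcal/mol, four in five from -1.9 kcal/mol to -1.5 kcal/mol. What to try on a further reaction of the class: take off 1.7 kcal/mol, allow a margin of 0.2 kcal/mol; at least four cases in five stayed inside that. For this reaction the median correction gives 23.4 kcal/mol, the computed barrier 23.5 kcal/mol: a gap of 0.1 kcal/mol, inside the margin.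

How often such an estimate holds was counted on some computed cases of the class; for further cases it may hold less often.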